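Question: what does the step `[CH2:7]=[NH+:3][CH2-:6].C[C:1](C)=[CH:4]C(F)(F)F>>C[C:1]1(C)[CH2:7][NH:3][CH2:6][C@@H:4]1C(F)(F)F` make of its two molecules, and how does this step stand within its class?

As drawn, from left to right, this step is a 1,3-dipolar cycloaddition of an azomethine ylide to an alkene.

On the alkene side, C1 carries two methyl groups and C4 carries one hydrogen and the trifluoromethyl group, with a double bond between C1 and C4. On the ylide side, both reacting ends are methylene carbons: C7 is doubly bonded to N3, and C6, singly bonded to N3, bears the formal negative charge. N3, between them, carries one hydrogen and the formal positive charge.

The product side holds one molecule, `C[C:1]1(C)[CH2:7][NH:3][CH2:6][C@@H:4]1C(F)(F)F`, with a saturated ring of five atoms: four carbons and one nitrogen. Two new bonds close this ring: C7-C1 joins one methylene end of the ylide to the carbon with the two methyl groups, and C6-C4 joins the other methylene end to the carbon with the trifluoromethyl group. C7-N3 drops to a single bond, and C1-C4 drops to a single bond. The formal charges are gone from N3 and C6, and the product is a neutral amine. C4 is drawn in the product with a defined configuration.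

The energies are electronic, in the gas phase; the geometries come from B3LYP-D3(BJ)/def2-SVP and stay the same at both levels; each reaction energy is taken between the separate, relaxed molecules of the two sides.

For this step the calculation gives a reaction energy of -58.4 kcal/mol at B3LYP/def2-SVP and of -66.6 kcal/mol at B3LYP-D3(BJ)/def2-SVP: the reaction energy shifts by -8.2 kcal/mol.

Over 449 counted steps of this class, the median shift is -8.0 kcal/mol and eight of ten fall between -9.3 kcal/mol and -6.5 kcal/mol; among those counted, this step lies inside that span.

For a further step in this class, take 8.0 kcal/mol off the value at B3LYP/def2-SVP, and the result estimates its reaction energy at B3LYP-D3(BJ)/def2-SVP, give or take 1.5 kcal/mol, as far as that span reaches from the median; the margin is on the shift between the two levels alone, not on how accurate either level is.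

On this step: -58.4 kcal/mol less 8.0 kcal/mol gives -66.4 kcal/mol, against -66.6 kcal/mol at B3LYP-D3(BJ)/def2-SVP; the difference, 0.2 kcal/mol, is inside the margin.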